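`[c:9]12[c:6]([n:1]c(-c3ccc(o3)CO)n1ccc[cH:8]2)-[c:5]1[cH:2]ccc[c:3]1C[OH:4]`

We start with the neighbours of the bond between C5 and C6, here on the board: `[c:9]12[c:6]([n:1]c(-c3ccc(o3)CO)n1ccc[cH:8]2)-[c:5]1[cH:2]ccc[c:3]1C[OH:4]`. Around C5-C6, C3 bears a methylene carbon, C2 bears a hydrogen, C9 belongs to a fused ring and N1 is bare. C5 belongs to a benzene ring; C6 sits in the imidazole half of a fused bicycle, whose pyridine half shares its nitrogen and C9. A furan carrying its own hydroxymethyl group hangs from the carbon between N1 and that shared nitrogen, away from the bond we are watching. Energies and structures were taken from OrbMol v2 (a neural network potential). Now we set the drawing in motion. What happens here is the passage of two linked aromatic rings through a common plane. In the flat form C3 lines up with N1, and C2 with C9. Only this passage was computed, not the one that brings C3 past C9. H4 is the hydroxyl hydrogen on the methylene arm at C3, H2 is the ring hydrogen on C2, and H8 sits on the carbon bonded to C9. How far does the twist go on its way through? Does H4 reach for N1 as it goes by, and how tight do H2 and H8 get? Do the bond C5-C6 and the angle at C5 give way? What does the passage cost, and where does it end? The twist about C5-C6 passes from about 40° through 6° at the saddle to about 35°. The dihedral angle C3-C5-C6-C9 measures 174° at the transition state. Where C3 passes N1, H4···N1 closes to 1.97 Å at the saddle. Where C2 passes C9, H2···H8 closes to 1.84 Å in the transition state. In the form it leaves the angle C3-C5-C6 is 122°, at the transition state 123°, in the form it reaches 123°. C5-C6 passes from 1.47 Å in the form it leaves to 1.48 Å in the transition structure and to 1.47 Å in the form it reaches. The potential aims to copy ωB97M-V with def2-TZVPD. With that pedigree on the board, we turn from shape to energy. The zero is the starting form, with gas-phase electronic energy. We write down a barrier of 4.8 kcal/mol for the passage. The path started from a single starting conformer. The step ends 3.3 kcal/mol above its start. The form it reaches then faces a barrier of 1.5 kcal/mol for the way back.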